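Two sets of groups stand at the reacting atoms of `Fc1c(F)c(F)c([N:9]=[N+:8]=[N-:7])c(F)c1F.C[C:3](C)=[CH2:2]>>C[C:3]1(C)[N:7]=[N:8][N:9](c2c(F)c(F)c(F)c(F)c2F)[CH2:2]1`: a pentafluorophenyl ring on N9 of the azide, and two methyl groups on C3 of the alkene. The step drawn here, read from left to right, is a 1,3-dipolar cycloaddition of an azide to an alkene.

The azide, `[N-:7]=[N+:8]=[N:9]c1c(F)c(F)c(F)c(F)c1F`, is pentafluorophenyl azide. Its chain of three nitrogen atoms, N9, N8 and N7, is drawn with two double bonds, a formal positive charge on the central N8 and a formal negative charge on the terminal N7. N9 carries no formal charge and is bonded directly to a carbon of the six-membered ring. That ring carbon bears no fluorine, while each of the other five ring carbons bears one fluorine atom. Fluorine therefore sits on both ring carbons next to the one attached to N9.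

The alkene, `[CH2:2]=[C:3](C)C`, is isobutene. Its double bond C2-C3 joins two unlike ends. C2 is a methylene end, with two hydrogen atoms and no carbon substituent other than C3. C3 bears the two methyl groups and no hydrogen.

Two bonds form in this step. The new bond N9-C2 joins the nitrogen bearing the pentafluorophenyl ring to the methylene end of the alkene. The new bond N7-C3 joins the terminal nitrogen to the carbon bearing the two methyl groups. C2-C3 drops to a single bond, and N9-N8 drops to a single bond. N7-N8 is drawn as a double bond in both the azide and the product.

The product, `C[C:3]1(C)[CH2:2][N:9](c2c(F)c(F)c(F)c(F)c2F)[N:8]=[N:7]1`, is a triazoline, with its ring closed from N7, N8, N9, C2 and C3 and no formal charges. In this ring, N9 keeps the pentafluorophenyl ring and is bonded to N8 and C2. C3 keeps the two methyl groups and is bonded to N7 and C2, and C2 remains a methylene group between N9 and C3. At the saddle point, the reacting atoms N9, N8, N7, C3 and C2 form a ring of five atoms.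

Counted from the complex of the two partners, the energies are electronic, at B3LYP-D3(BJ)/def2-SVP in the gas phase; how far a bond has come is measured by the share made of its change in Wiberg bond order from end to end of the path. This step's barrier is 21.7 kcal/mol and its reaction energy -18.9 kcal/mol. The saddle point has N9-C2 at 2.18 Å (bond order 0.31) and N7-C3 at 2.13 Å (bond order 0.34). At the saddle point the two forming bonds have come 34% of their way on the mean; its class, 434 steps computed alike, has a median of 35%, with eight of ten from 26% to 39%: this step lies inside that span. Up to a reaction energy of -21.0 kcal/mol, their median, these steps make up the more downhill half, with saddle points at a median of 34%; the other half at 37%: in this class the bonds have come less far at the saddle points of the more downhill steps; this step is of the less downhill half. Its class beside two others computed alike, in the order of their median reaction energies; each gives that median and the median of how far the bonds have come at the saddle points: a 1,3-dipolar cycloaddition of an azomethine imine to an alkene, 120 steps: -37.5 kcal/mol, 31%; this step's class, 434 steps: -21.0 kcal/mol, 35%; a loss of carbon monoxide from a pyrrole-2,3-dione to an imidoylketene, 49 steps: +39.7 kcal/mol, 75%. On a next step of this step's class allow for 9 points to either side of the class's median: eight of ten or more of its steps lie within that; less far the more downhill that next step is. At the more reliable ωB97M-V/def2-TZVP the median reaction energy for the loss of carbon monoxide from a pyrrole-2,3-dione to an imidoylketene would be about +31 kcal/mol in place of +39.7 kcal/mol.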